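`CN(C)C(=O)[C@@H:10]1[CH:9]=[CH:8][CH2:7][CH:11]=[CH:3]1`

How does this ring lose its two hydrogens, and how high is the climb to do it?

Start with what the drawing itself tells you. A dimethylamide group, joined through its carbonyl carbon, sits on ring carbon C10, and that same carbon carries H10. The ring has six members. C7 stands opposite C10, and it carries H7, a second hydrogen and no other group. The neighbours of C10 are C9 and C3; the neighbours of C7 are C8 and C11. Those four neighbours are the carbons of the two ring double bonds, C9-C8 and C11-C3, so each reacting carbon is flanked on both sides by a double bond. The step as drawn is `CN(C)C(=O)[C@@H:10]1[CH:9]=[CH:8][CH2:7][CH:11]=[CH:3]1>>CN(C)C(=O)[c:10]1[cH:9][cH:8][cH:7][cH:11][cH:3]1.[H][H]`. The step drawn here, read from left to right, is a loss of dihydrogen from a cyclohexa-1,4-diene to an arene.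

Now read off what has to change. H10-C10 and C7-H7 break, and H10-H7 forms, so the two hydrogens leave the ring as one molecule. C10-C9, C10-C3, C8-C7 and C7-C11 gain double-bond character. C9-C8 and C11-C3, drawn double in the reactant, become bonds of the arene ring. One convention for talking about how far any of this has gone: bond orders are Wiberg bond orders in the IAO basis.

What would you expect from the structures alone? One would expect both hydrogens to leave in a single motion, with the ring turning into the arene as they go. The forecaster reasoned that two carbon-hydrogen bonds would have to break at once while the new hydrogen-hydrogen bond would be only weak and partial, and that this would set the height of the barrier. The forecaster judged that the transition state should be central, with both carbon-hydrogen bonds stretched to a comparable extent. It thought the dimethylamide group might hold the bond at C10 back slightly, but it judged that the two bonds would change together. The forecaster concluded that the path would run in one stage.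

Let us see what the calculation has to say. For everything that comes now, barriers are counted from the minimum at the reactant end of the path; unless something else is named they are given in electronic energy, in the gas phase, at B3LYP-D3(BJ)/def2-SVP. There are three contacts to watch as we walk along the path: H10-H7, H10-C10 and C7-H7. Take a look partway up the climb. 26% into the stretch of the path in which the bonds change, the electronic energy at B3LYP-D3(BJ)/def2-SVP in the gas phase stands at 43.6 kcal/mol above the minimum at the reactant end of the path; H10-H7 is 1.18 Å long (bond order 0.25), H10-C10 is 1.38 Å long (0.61), C7-H7 is 1.39 Å long (0.62).

Where is the top of the climb? The transition state comes at 36% of the stretch of the path in which the bonds change. What do those three contacts look like there? 36% into the stretch of the path in which the bonds change, the electronic energy at B3LYP-D3(BJ)/def2-SVP in the gas phase stands at 46.5 kcal/mol above the minimum at the reactant end of the path; H10-H7 is 1.03 Å long (bond order 0.42), H10-C10 is 1.49 Å long (0.45), C7-H7 is 1.50 Å long (0.46).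

The saddle point carries a barrier of 46.5 kcal/mol in electronic energy above the minimum at the reactant end of the path at B3LYP-D3(BJ)/def2-SVP in the gas phase, and beside it stands a barrier of 50.0 kcal/mol in electronic energy above the minimum at the reactant end of the path at ωB97M-V/def2-TZVP//B3LYP-D3(BJ)/def2-SVP in the gas phase. On the height, the blind forecast of 43.0 kcal/mol for the barrier in electronic energy above the minimum at the reactant end of the path at B3LYP-D3(BJ)/def2-SVP in the gas phase was 3.5 kcal/mol too low. As to where the top lies, the blind forecast that the transition state would be central holds: judged by how far the bond changes have come, the transition state is central.

Now compare the two bonds that tie the hydrogens to the ring. At the transition state, C7-H7 and H10-C10 are about equally far along. C7-H7 reaches half of its change at 36% of the stretch of the path in which the bonds change, and H10-C10 reaches half of its change at 36% of that stretch. The blind forecast that the two bonds would change together along the path holds: along the path C7-H7 and H10-C10 change together. And the overall shape of the climb? The forecast that the path would run in one stage holds: the path runs in one stage.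

Walk on past the top and look at the same three contacts again. 51% into the stretch of the path in which the bonds change, the electronic energy at B3LYP-D3(BJ)/def2-SVP in the gas phase stands at 43.1 kcal/mol above the minimum at the reactant end of the path; H10-H7 is 0.88 Å long (bond order 0.66), H10-C10 is 1.65 Å long (0.25), C7-H7 is 1.66 Å long (0.25). The point at 51% of that stretch is not the path's end: its energy stands 49.2 kcal/mol above the minimum at the product end of the path. The step as a whole comes with a reaction energy in electronic energy between the minima at the two ends of the path at B3LYP-D3(BJ)/def2-SVP in the gas phase that comes to -6.1 kcal/mol.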